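The bonds to be made and broken can be read from the drawn reaction, `COc1cccc([C@@H:3]([CH3:7])[O:5][CH:2]=[O:9])c1>>COc1cccc([CH:3]=[CH2:7])c1.[O:5]=[CH:2][OH:9]`. As drawn, from left to right, this step is an ester pyrolysis (syn elimination of an acid from a carboxylic or carbonic ester). One bond has to be made, H7-O9, and two have to be broken, H7-C7 and C3-O5. The starting molecule is a formate ester. Its benzene ring carries a methoxy group and, meta to that group, the carbon C3. C3 is a stereocentre: it bears one hydrogen, the methyl carbon C7, the ester oxygen O5 and the benzene ring. H7 is one of the three hydrogens on C7. O5 is joined by a single bond to C2, the formyl carbon, which bears one hydrogen and the carbonyl oxygen O9. The hydrogen that has to travel therefore sits on the methyl group, and the oxygen that receives it sits at the other end of the ester group, with C3, O5 and C2 lying between them. At the saddle point the reacting atoms form a ring of six atoms: H7, C7, C3, O5, C2 and O9. Two molecules come out, and no atom carries a formal charge on either side. C7-C3 rises to a double bond, which gives the benzene ring a vinyl group: C3 now bears one hydrogen and the ring, C7 is a methylene end, and the stereocentre is gone. In the other molecule, formic acid, O5-C2 rises to a double bond, C2-O9 drops to a single bond, and O9 bears the former H7. On geometries from B3LYP-D3(BJ)/def2-SVP throughout: electronic energies in the gas phase, with barriers from the reactant at its lowest located minimum. At B3LYP/def2-SVP this step's barrier is 42.9 kcal/mol, at B3LYP-D3(BJ)/def2-SVP 42.8 kcal/mol: a move by -0.1 kcal/mol. The 95 steps of its class computed alike show -0.2 kcal/mol in the median for that change, eight of ten between -1.1 kcal/mol and +0.7 kcal/mol: this step lies inside that span. Between B3LYP/def2-SVP and B3LYP-D3(BJ)/def2-SVP the class's median move is small, -0.2 kcal/mol: on a next step of this class computed alike it is the allowance that counts: 0.9 kcal/mol around the barrier at B3LYP/def2-SVP with the median added, as in eight of ten or more of these steps. On this step itself 42.9 kcal/mol with the median added gives 42.7 kcal/mol, 0.1 kcal/mol from the 42.8 kcal/mol at B3LYP-D3(BJ)/def2-SVP: within that allowance; taken as it is, the barrier at B3LYP/def2-SVP misses that at B3LYP-D3(BJ)/def2-SVP by 0.1 kcal/mol; this step is one of the 95 steps counted.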